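In the azide `C=C[N:5]=[N+:1]=[N-:8]`, a vinyl group sits on N5, N1 stands in the middle of the nitrogen chain with a formal positive charge, and N8 at the end of the chain holds a formal negative charge and carries no substituent. In the alkyne `Brc1ccc([C:9]#[CH:4])cc1`, C9 bears a phenyl ring with bromine para to the triple bond, and C4 bears a hydrogen.

Which atoms end up joined? The reaction as drawn is `C=C[N:5]=[N+:1]=[N-:8].Brc1ccc([C:9]#[CH:4])cc1>>C=C[n:5]1[n:1][n:8][c:9](-c2ccc(Br)cc2)[cH:4]1`. N5 meets C4 and N8 meets C9, and these two new bonds, N5-C4 and N8-C9, close a five-membered ring of N5, N1, N8, C9 and C4. In the product, the vinyl group stays on N5, the bromophenyl ring stays on C9 and the hydrogen stays on C4. As drawn, from left to right, this step is a 1,3-dipolar cycloaddition of an azide to an alkyne.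

Where do the structures for the energies come from? The saddle point and the minima on both sides were optimised at B3LYP-D3(BJ)/def2-SVP. The levels M06-2X/6-31G(d) and PBE0-D3(BJ)/def2-SVP are single points on those same geometries. That leaves two open questions: how high is the barrier, and how far does its number differ from level to level? Unless something else is named, barriers are counted from the separated molecules and given in electronic energy, in the gas phase, at B3LYP-D3(BJ)/def2-SVP.

What happens to the barrier on leaving the geometry's own level? Going from B3LYP-D3(BJ)/def2-SVP to M06-2X/6-31G(d)//B3LYP-D3(BJ)/def2-SVP, in electronic energy in the gas phase, raises the barrier, counted from the separated molecules, by 4.4 kcal/mol. The second single-point level comes next. Going from B3LYP-D3(BJ)/def2-SVP to PBE0-D3(BJ)/def2-SVP//B3LYP-D3(BJ)/def2-SVP, in electronic energy in the gas phase, moves the barrier, counted from the separated molecules, by 0.1 kcal/mol: the two values count as about the same.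

What, then, are the barriers themselves? Level after level on the same structures (the saddle point and the minima on both sides, from B3LYP-D3(BJ)/def2-SVP), the barrier in electronic energy above the separated molecules in the gas phase reads 15.2 kcal/mol at B3LYP-D3(BJ)/def2-SVP, 19.6 kcal/mol at M06-2X/6-31G(d) and 15.1 kcal/mol at PBE0-D3(BJ)/def2-SVP.

What energy separates the two sides of the step, from the azide and the alkyne to the ring? The calculation assigns the step a -73.0 kcal/mol reaction energy at B3LYP-D3(BJ)/def2-SVP in the gas phase, in electronic energy, between the separate, relaxed molecules of the two sides. The single point that comes next yields a -78.2 kcal/mol reaction energy at M06-2X/6-31G(d)//B3LYP-D3(BJ)/def2-SVP in the gas phase, in electronic energy, between the separate, relaxed molecules of the two sides. The other single point yields a -82.2 kcal/mol reaction energy at PBE0-D3(BJ)/def2-SVP//B3LYP-D3(BJ)/def2-SVP in the gas phase, in electronic energy, between the separate, relaxed molecules of the two sides. Outside that comparison, ωB97M-V/def2-TZVP, which benchmarks usually find more accurate, gives this step a barrier of 21.4 kcal/mol and a reaction energy of -73.1 kcal/mol on the same geometries.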